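Amino groups sit on three of the four reacting atoms of `N/[CH:9]=[C:5](N)/[C:1](N)=[N:3]\O`, on C9, C5 and C1, and the fourth, N3, bears a hydroxyl group. C9 also carries a hydrogen atom, C5 and C1 carry none directly, and the molecule is an open chain with no formal charge. The step leads to `N[C@H:9]1[N:3](O)[C:1](N)=[C:5]1N`, which holds the same atoms. What is called its class here: steps of two public data sets, computed anew, whose bonds form, break and change in order between the same elements and in the same pattern as this one's. Read along the backbone of the reactant, C9 is joined to C5 by a double bond, C5 to C1 by a single bond and C1 to N3 by a double bond, with the oxygen of the hydroxyl group attached to N3. The four reacting atoms form an unbroken chain of alternating double and single bonds, whose two ends are C9 and N3. These two ends are the atoms that become bonded: the C9-N3 bond forms, and it is the one new bond of the step. No bond breaks, and no hydrogen atom passes from one atom to another. The remaining three changes are changes of order within the chain. C5-C9 drops to a single bond, C1-N3 drops to a single bond, and C1-C5 rises to a double bond. At the saddle point the reacting atoms form a ring of four atoms. The product has a four-membered ring, made up of C9, N3, C1 and C5 and closed by the new bond. In that ring C9 is a stereocentre bearing its amino group and hydrogen, N3 is bonded to C9, C1 and the hydroxyl oxygen, and the one double bond joins C1 and C5, each bearing an amino group. The geometries come from B3LYP-D3(BJ)/def2-SVP; the barriers, electronic energies in the gas phase, count from the minimum at the reactant end of the path. From B3LYP/def2-SVP to B3LYP-D3(BJ)/def2-SVP this step's barrier goes from 51.3 kcal/mol to 51.2 kcal/mol: by -0.1 kcal/mol. Among the 261 steps of its class computed alike the median move is -0.1 kcal/mol; between -0.7 kcal/mol and +0.4 kcal/mol lie eight of ten: this step lies inside that span. Between B3LYP/def2-SVP and B3LYP-D3(BJ)/def2-SVP the class's median move is small, -0.1 kcal/mol: on a next step of this class computed alike it is the allowance that counts: 0.6 kcal/mol around the barrier at B3LYP/def2-SVP with the median added, as in eight of ten or more of these steps. For this step the sum is 51.2 kcal/mol and the barrier at B3LYP-D3(BJ)/def2-SVP 51.2 kcal/mol: 0.0 kcal/mol apart, within the allowance; with nothing added the two barriers lie 0.1 kcal/mol apart; this step is one of the 261 steps counted.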